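The trifluoromethyl member is `C[C@@H:6]1[CH:1]=[C:4](C(F)(F)F)[CH2:8][O:3][C:7]1=O>>C/[CH:6]=[CH:1]/[C:4](C(F)(F)F)=[CH2:8].O=[C:7]=[O:3]`, and the methoxy member is `CO[C:4]1=[CH:1][C@@H:6](C)[C:7](=O)[O:3][CH2:8]1>>CO[C:4](/[CH:1]=[CH:6]/C)=[CH2:8].O=[C:7]=[O:3]`.

The pair shown is made of two reactions of a single class: from left to right as drawn, a retro-hetero-Diels-Alder loss of carbon dioxide from a 3,6-dihydro-2-pyranone to a diene each time.

The single change between the two structures is the group on C4: a trifluoromethyl group in the trifluoromethyl member, a methoxy group in the methoxy member. The left-hand side of each reaction is one molecule, a six-membered ring closed through C6, C1, C4, C8, O3 and C7, with C7 as the ring carbonyl carbon and a methyl group on the stereocentre C6. The right-hand side is two molecules: an open-chain diene running C6, C1, C4, C8, and carbon dioxide, which holds C7 and O3. Two single bonds of the ring are gone, C6-C7 and C8-O3. The bond C6-C1 rises to a double bond, as does C4-C8, and O3-C7 rises to a double bond as well; C1-C4 drops to a single bond. The changed group stands on C4 on both sides, an atom whose bonds change: on the left-hand side on a carbon of the ring double bond, on the right-hand side on an inner carbon of the diene. C8, bonded to C4, is one end of the lost bond C8-O3; C6-C7 is further off, with C1 between C4 and C6.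

Right-hand side less left-hand side, taken between the separate, relaxed molecules of the two sides: that is either member's reaction energy; what is compared throughout is the electronic reaction energy at B3LYP-D3(BJ)/def2-SVP; two reaction energies within 1.0 kcal/mol of each other are too close to call; otherwise the more negative one is named as the lower; the same structures, those optimised in the gas phase, are used in both media.

The trifluoromethyl member's reaction energy in the gas phase amounts to 0.5 kcal/mol, the methoxy member's to -1.4 kcal/mol; the methoxy member's reaction energy is the lower of the two, by 1.9 kcal/mol.

In a conductor-like polarizable continuum model of acetonitrile, 3.7 kcal/mol is computed as the reaction energy of the trifluoromethyl member, 1.5 kcal/mol as that of the methoxy member: a difference of 2.2 kcal/mol, and the methoxy member lies lower.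

The difference, the methoxy member's reaction energy less the trifluoromethyl member's, is what a formal exchange would cost or give: the methoxy member's reaction forwards together with the trifluoromethyl member's backwards.

The step from the gas phase to the conductor-like model of acetonitrile changes the reaction energy of the trifluoromethyl member by +3.2 kcal/mol and that of the methoxy member by +2.9 kcal/mol; the difference was -1.9 kcal/mol and becomes -2.2 kcal/mol: a change of 0.3 kcal/mol.

In this class, where 300 pairs of 247 reactions are counted, the median shift of a reaction energy is 3.2 kcal/mol in size, the median change of a difference 0.5 kcal/mol; eight in ten differences change by 1.0 kcal/mol or less; 215 pairs can be ranked in the gas phase, and in the conductor-like model of acetonitrile the ranking is unchanged in 198, reversed in 1 and lost, as too close, in 16; this pair is part of that count.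

If a further pair from the class is to be judged, take the difference as it stands in the gas phase and use that value in the conductor-like model of acetonitrile: eight pairs out of ten stay within 1.0 kcal/mol; the lower member stays the lower in 198 of 215 pairs that can be ranked; the 0.5 kcal/mol of a difference compares with 3.2 kcal/mol for a reaction energy on its own: at least double; the 1.0 kcal/mol reflects how the differences scatter, not how accurate the continuum model is.

For this pair the rule is off by 0.3 kcal/mol, a miss within the 1.0 kcal/mol that covers eight pairs in ten; the ranking is the same both times: the methoxy member lies lower in the gas phase and in the conductor-like model of acetonitrile.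

How often such an estimate holds was counted on some computed cases of the class; for further cases it may hold less often.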